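Question: for the step `N(C(=O)[C:1](=[CH2:3])NC(=O)c1cnccn1)C(=C)C(=O)OC.C1[CH:9]CCCC1>>c1nc(C(N[C:1](C(=O)NC(=C)C(=O)OC)[CH2:3][CH:9]2CCCCC2)=O)cnc1`, which bonds change, how long are they at the transition state, and what is the barrier?

In the substrate, C1 and C3 are joined by a double bond. C3 is a methylene end and bears two hydrogens and no other group. C1 bears two groups: the nitrogen of an amide whose carbonyl sits on a six-membered ring with two ring nitrogens, and the carbonyl carbon of a second amide. The nitrogen of that second amide carries a further alkene carbon, which bears a methylene group and a methyl ester group. In the cyclohexyl radical, C9 is the ring carbon with the unpaired electron, and it bears one hydrogen between two ring methylene groups.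

What happens here is an attack of a carbon radical at the methylene end of an alkene that bears a carbonyl group.

One bond forms, C3-C9, and no bond breaks as drawn. C3-C1 drops to a single bond, and the drawn product carries its unpaired electron on C1.

What is the length of the double bond before the attack? The calculation gives C3-C1 measuring 1.33 Å at the path's reactant end.

How far apart are C3 and C9 at the saddle point, and how long is the double bond there? The computed structure has C3-C9 at 2.40 Å at the saddle point, with a C3-C1 length of 1.35 Å in the transition state.

And in the product? The computed structure has a C3-C9 distance of 1.55 Å at the end of the path, with a C3-C1 length of 1.49 Å at the product end.

Now the energies: values are gas-phase free energy (low modes after Grimme, 298 K, 1 atm), counted from the partners' complex. A neural network potential named OrbMol v2 yielded both geometries and energies.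

What is the barrier? This addition has a 6.0 kcal/mol barrier. The start is one located arrangement of the partners, in one conformer, which need not be the lowest.

Where does the step finish? The calculation assigns it a reaction energy of -27.6 kcal/mol between the path's two minima. The potential approximates ωB97M-V in def2-TZVPD.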